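The forecaster thought at once of a methyl group walking from one atom to its neighbour. Look at the reactant yourself, `O[N:7]([C:4]#[C:5][NH2:1])[CH3:3]`. N7 bears a hydroxyl group, the methyl carbon C3 and the alkyne carbon C4; beyond C4 comes C5, and C5 bears the amino nitrogen N1. In the product, `O/[N:7]=[C:4](\[C-:5]=[NH2+:1])[CH3:3]`, the methyl carbon stands on C4. C3-N7 breaks and C3-C4 forms, and as drawn C5 ends with a formal negative charge next to a positively charged N1.

How would such a shift look at its highest point? The forecaster pictured C3 bridging N7 and C4 in a three-membered arrangement. It reasoned that the alkyne carbon would have to give up part of its pi system to accept the new bond. It thought that a neutral amine nitrogen should be a poor group to leave from. The forecaster argued that the transition state would therefore carry charge separation and three-centre bonding, so the barrier should be high. It reasoned further that the product, with its carbanion centre, would not lie low in energy.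

And the geometry? The forecaster expected the bridging carbon to be roughly equidistant from its two partners, with both bonds stretched beyond normal single bonds. It guessed that the forming bond would be slightly the longer of the two. As for the place of the transition state on the path, the forecaster judged that it would be central.

Now you can turn to the calculation, and the geometry comes before anything else. Three of the labelled atoms, C3, N7 and C4, form a ring at the saddle point. Take the new bond. The optimised saddle point has C3-C4 at 1.86 Å at the transition state, and the forecast of 2.05 Å for C3-C4 was 0.19 Å too long. For scale, the same pair of atoms ends with C3-C4 at 1.51 Å at the product end of the path.

What about the bond that is being given up? It starts with C3-N7 at 1.45 Å at the reactant end of the path. At the top of the path the calculation finds C3-N7 at 1.89 Å at the transition state. On this distance, the forecast of 1.95 Å for C3-N7 was 0.06 Å too long, which counts as a hit.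

Lengths are one measure of how far a bond has come; bond orders are another. A word on what they mean here: the bond orders are of Wiberg's kind, in the IAO basis and the charges are IAO charges, at B3LYP-D3(BJ)/def2-SVP. By that measure C3-C4 stands at 44% of its change in bond order at the transition state, and C3-N7 stands at 52% of its change in bond order. For the pair, the two forming and breaking bonds have made 48% of their change in bond order on average. Other bonds take part too: the saddle point shows an N7-C4 bond order of 1.32 and a C4-C5 bond order of 1.84. Next to them stands an N1-C5 bond order of 1.42. Is all of this one event? The path runs in one stage. Where, then, does the saddle point lie along the path? The blind forecast that the transition state would be central holds: the saddle point is central.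

That leaves the energy, and you need the convention before the figure: barriers are counted from the minimum at the reactant end of the path; unless something else is named they are given in electronic energy, in the gas phase, at ωB97M-V/def2-TZVP//B3LYP-D3(BJ)/def2-SVP. Going from one end of the path to the other, you find a reaction energy in electronic energy between the minima at the two ends of the path at ωB97M-V/def2-TZVP//B3LYP-D3(BJ)/def2-SVP in the gas phase that comes to -11.7 kcal/mol. At this level the product lies below the reactant, lower than the forecaster expected. How high is the climb in between? The methyl shift has a barrier of 62.4 kcal/mol in electronic energy above the minimum at the reactant end of the path at ωB97M-V/def2-TZVP//B3LYP-D3(BJ)/def2-SVP in the gas phase. The blind forecast of 50.0 kcal/mol for the barrier in electronic energy above the minimum at the reactant end of the path at ωB97M-V/def2-TZVP//B3LYP-D3(BJ)/def2-SVP in the gas phase was 12.4 kcal/mol too low.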